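`O[C:8](O)=[O:9].C[CH:3]=[CH2:4]`

Two bonds have to be made here, C3-C8 and C4-O9, in `O[C:8](O)=[O:9].C[CH:3]=[CH2:4]>>C[CH:3]1[C:8](O)(O)[O:9][CH2:4]1`. The steps of one class all share one pattern of changing bonds between the same elements; in this step a carbon-carbon bond forms, a carbon-oxygen bond forms, a carbon-carbon double bond becomes a single bond and a carbon-oxygen double bond becomes a single bond; the members are steps that start from two molecules, taken from a public data set and computed anew. The sorting looks at the changing bonds and at which of them share an atom, at nothing beyond in the molecules; the members hold up to 10 non-hydrogen atoms.

Look at what each partner brings. The first molecule is carbonic acid. Its central carbon, C8, carries two hydroxyl groups and the doubly bound oxygen O9, which gives C8 three neighbours as drawn. The second molecule is propene, a plain three-carbon alkene. Its double bond runs between C3, which carries the methyl group and one hydrogen, and C4, the methylene end with its two hydrogens. The pairing is crosswise: C3 bonds to the carbon C8, and C4 bonds to the oxygen O9. C3-C4 drops to a single bond, and C8-O9 drops to a single bond. At the saddle point the reacting atoms form a ring of four atoms.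

The product is an oxetane, a four-membered ring of three carbons and one oxygen. In it C8 bears both hydroxyl groups and is bonded to O9 and C3. C3 bears the methyl group and one hydrogen, and C4 is a methylene group between C3 and O9.

The geometries come from B3LYP-D3(BJ)/def2-SVP; the barriers, electronic energies in the gas phase, count from the separated molecules. -4.8 kcal/mol: by so much this step's barrier moves from B3LYP/def2-SVP, 67.0 kcal/mol, to B3LYP-D3(BJ)/def2-SVP, 62.2 kcal/mol. The 193 steps of its class computed alike show -5.7 kcal/mol in the median for that change, eight of ten between -7.1 kcal/mol and -4.8 kcal/mol: this step lies at the upper edge of that span. For a next step of this class computed alike, add the class's median to its barrier at B3LYP/def2-SVP and allow 1.4 kcal/mol either way for the barrier at B3LYP-D3(BJ)/def2-SVP: in the class itself that held for eight of ten or more of the steps. With nothing added this step's barriers at B3LYP/def2-SVP and at B3LYP-D3(BJ)/def2-SVP lie 4.8 kcal/mol apart; the sum with the median, 61.3 kcal/mol, is 0.9 kcal/mol off, within the allowance. This step is one of the 193 steps counted.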